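Notes to self on what "the barrier" means for this step. Bonds to make in `CC(=O)[CH:7]=[N+:5]=[N-:4].C/[CH:6]=[N:8]/c1ccc(Cl)cc1>>CC(=O)[C@H:7]1[N:5]=[N:4][N:8](c2ccc(Cl)cc2)[C@@H:6]1C`: C7-C6 and N4-N8, both new bonds. Nothing is drawn as breaking. C7-N5 drops to a single bond, and C6-N8 drops to a single bond. C6 and N8 are the two ends of the imine double bond; C7 and N4 are the two ends of the diazo unit, with N5 between them. C7 keeps its acetyl group, C6 keeps its methyl group, N8 keeps the chlorophenyl ring, and the new ring as drawn holds five atoms: C7, N5, N4, N8 and C6.

As drawn, from left to right, this step is a 1,3-dipolar cycloaddition of a diazo compound to an imine.

How high is the climb to the saddle point? Counted from what? And how far does that number move when the same geometries go to another level, or into a solvent model?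

Convention for these notes: energies are given in electronic energy at ωB97M-V/def2-TZVP//B3LYP-D3(BJ)/def2-SVP in the gas phase and a barrier is counted from the separated molecules, unless something else is named. The calculation gives a 20.3 kcal/mol barrier above the separated molecules, in electronic energy at ωB97M-V/def2-TZVP//B3LYP-D3(BJ)/def2-SVP in the gas phase.

The two molecules can also sit as a complex at the reactant end of the path, and that minimum is a starting point of its own. The same saddle point carries a 29.0 kcal/mol barrier above the complex of the two partners, in electronic energy at ωB97M-V/def2-TZVP//B3LYP-D3(BJ)/def2-SVP in the gas phase.

The geometries come from a second level, and there the saddle point carries a 17.2 kcal/mol barrier above the separated molecules, in electronic energy at B3LYP-D3(BJ)/def2-SVP in the gas phase. Counted from the complex of the two partners the barrier in electronic energy at B3LYP-D3(BJ)/def2-SVP in the gas phase is 11.4 kcal/mol higher than counted from the separated molecules. The depth of the complex is no sharp number here: in a double-zeta basis close partners borrow each other's basis functions, and that lowers both the complex and the transition state by a few kcal/mol against the separated molecules.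

Now keep the structures fixed and change the level: what does each one give? With the saddle point and the minima on both sides kept as optimised at B3LYP-D3(BJ)/def2-SVP, the barrier in electronic energy above the separated molecules in the gas phase comes to 17.2 kcal/mol at B3LYP-D3(BJ)/def2-SVP, 26.4 kcal/mol at B3LYP/6-31G(d), 19.3 kcal/mol at M06-2X/6-311+G(d,p), 22.5 kcal/mol at ωB97X-D/def2-TZVP and 20.3 kcal/mol at ωB97M-V/def2-TZVP.

Each of these also has its shift against the level of the geometry. Going from B3LYP-D3(BJ)/def2-SVP to B3LYP/6-31G(d)//B3LYP-D3(BJ)/def2-SVP, in electronic energy in the gas phase, raises the barrier, counted from the separated molecules, by 9.2 kcal/mol. Next in the row, going from B3LYP-D3(BJ)/def2-SVP to M06-2X/6-311+G(d,p)//B3LYP-D3(BJ)/def2-SVP, in electronic energy in the gas phase, raises the barrier, counted from the separated molecules, by 2.1 kcal/mol. And for the third, going from B3LYP-D3(BJ)/def2-SVP to ωB97X-D/def2-TZVP//B3LYP-D3(BJ)/def2-SVP, in electronic energy in the gas phase, raises the barrier, counted from the separated molecules, by 5.3 kcal/mol.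

Solvent comes last. What happens to the count from the separated molecules once a continuum surrounds the system? The barrier, counted from the separated molecules, rises by 1.4 kcal/mol on the way from the gas phase into a conductor-like polarizable continuum model of acetonitrile, at B3LYP-D3(BJ)/def2-SVP, in electronic energy. With the second model of that solvent, the barrier, counted from the separated molecules, moves by 0.5 kcal/mol on the way from the gas phase into the SMD (solvation model based on density) continuum model of acetonitrile, at B3LYP-D3(BJ)/def2-SVP, in electronic energy: the two values count as about the same. Switching solvent, the barrier, counted from the separated molecules, moves by 0.8 kcal/mol on the way from the gas phase into a conductor-like polarizable continuum model of toluene, at B3LYP-D3(BJ)/def2-SVP, in electronic energy: the two values count as about the same. With the second model again, the barrier, counted from the separated molecules, moves by 0.9 kcal/mol on the way from the gas phase into the SMD (solvation model based on density) continuum model of toluene, at B3LYP-D3(BJ)/def2-SVP, in electronic energy: the two values count as about the same.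

That leaves where the step leads, to the five-membered ring. The geometry's level has a reaction energy that comes to -9.5 kcal/mol between the minima at the two ends of the path, in electronic energy at B3LYP-D3(BJ)/def2-SVP in the gas phase. The home level has a reaction energy that comes to -13.7 kcal/mol between the minima at the two ends of the path, in electronic energy at ωB97M-V/def2-TZVP//B3LYP-D3(BJ)/def2-SVP in the gas phase.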